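In `CC[B:1](CC)[C@@H:4]1[CH:7]=[CH:3][CH:9]=[C:2]1C#N` the diethylboryl group sits on C4, the one saturated carbon of the five-membered ring, which also bears a hydrogen. C4 has two ring neighbours. C7 carries a hydrogen and is double-bonded to C3; C2 carries the cyano group and is double-bonded to C9. Boron can shift to either neighbour, and on both paths B1-C4 breaks. The first path is the shift onto the substituted carbon: `CC[B:1](CC)[C@@H:4]1[CH:7]=[CH:3][CH:9]=[C:2]1C#N>>CC[B:1](CC)[C:2]1(C#N)[CH:4]=[CH:7][CH:3]=[CH:9]1`. Here B1-C2 forms, and boron and the cyano group end on the same ring carbon, as drawn in `CC[B:1](CC)[C:2]1(C#N)[CH:4]=[CH:7][CH:3]=[CH:9]1`. C4-C7 and C9-C3 rise to double bonds, while C2-C9 and C3-C7 drop to single bonds. The second path is the shift away from the group: `CC[B:1](CC)[C@H:4]1[CH:7]=[CH:3][CH:9]=[C:2]1C#N>>CC[B:1](CC)[C@@H:7]1[CH:4]=[C:2](C#N)[CH:9]=[CH:3]1`. Here B1-C7 forms, and the cyano group stays on C2, as drawn in `CC[B:1](CC)[C@H:7]1[CH:3]=[CH:9][C:2](C#N)=[CH:4]1`. C4-C2 and C3-C9 rise to double bonds, while C7-C3 and C9-C2 drop to single bonds. The reactants drawn for the two paths are mirror images, but either enantiomer can take either path.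

From the structures the forecaster pictured boron as an electrophilic group bridging the old and the new carbon. The five ring carbons were expected to take on the character of a delocalised anion. The forecaster reasoned that the cyano group would pull density off the ring, most strongly at C2. It reasoned that C2 would then be the ring carbon least able to donate into the arriving boron. The forecaster argued that a bond to C2 would break the conjugation between the cyano group and the diene, while a bond to C7 would keep that conjugation. The forecaster expected that the shift away from the group would have the lower barrier.

What follows is electronic energy at ωB97M-V/def2-TZVP on geometries from B3LYP-D3(BJ)/def2-SVP in the gas phase, with each barrier counted from the reactant at its lowest located minimum, wherever nothing else is named. The blind forecast that the shift away from the group path would have the lower barrier does not hold: the barrier in electronic energy above the reactant at its lowest located minimum at ωB97M-V/def2-TZVP//B3LYP-D3(BJ)/def2-SVP in the gas phase on the shift onto the substituted carbon path, 7.1 kcal/mol, and that on the shift away from the group path, 6.1 kcal/mol, are about the same.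

The two saddle points can now be taken one at a time. By bond order is meant the Wiberg bond order in the IAO basis, by charge the IAO charge, at B3LYP-D3(BJ)/def2-SVP. Two bonds carry the migration on the first path: B1-C2 stands at 66% of its change in bond order at the transition state of the shift onto the substituted carbon path, and B1-C4 stands at 59% of its change in bond order. The second path has the corresponding pair: B1-C7 stands at 56% of its change in bond order at the transition state of the shift away from the group path, and B1-C4 stands at 51% of its change in bond order. B1-C4 is the bond common to both paths, and the share of its change in bond order that B1-C4 has made at the transition state of the shift onto the substituted carbon path, 59%, is larger than that at the transition state of the shift away from the group path, 51%. Each saddle point also has a place along its own path: the transition state of the shift onto the substituted carbon path is late, and the transition state of the shift away from the group path is central.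

Back to the two barriers: the barrier in electronic energy above the reactant at its lowest located minimum at ωB97M-V/def2-TZVP//B3LYP-D3(BJ)/def2-SVP in the gas phase of the shift away from the group path and that of the shift onto the substituted carbon path lie 1.0 kcal/mol apart, which counts as about the same. The shift away from the group path and the shift onto the substituted carbon path lie too close to name a winner.

In the charges, the two paths are about the same in the charge on B1 and the charge on C4, all at the transition state. The receiving carbons carry -0.10 e on C2 at the transition state of the shift onto the substituted carbon path and -0.18 e on C7 at the transition state of the shift away from the group path. Beyond the saddle points lie the two products, and the reaction energy in electronic energy between the reactant and the product, each at its lowest located minimum at ωB97M-V/def2-TZVP//B3LYP-D3(BJ)/def2-SVP in the gas phase on the shift away from the group path, 1.7 kcal/mol, is lower than that on the shift onto the substituted carbon path, 4.4 kcal/mol. The barriers also appear in a second form: the barrier in electronic energy above the reactant at its lowest located minimum at B3LYP-D3(BJ)/def2-SVP in the gas phase on the shift away from the group path, 6.9 kcal/mol, is lower than that on the shift onto the substituted carbon path, 9.1 kcal/mol.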